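Here is today's step, class, with its atoms labelled: `C/[CH:8]=[C:1](/C)[O:7][B:3](C)C.FC[CH:9]=[O:5]>>C[C@H:8]([C:1](C)=[O:7])[C@@H:9](CF)[O:5][B:3](C)C`. What comes to mind if you see only those structures? The forecaster thought that the fluoromethyl group on C9 would pull electron density from the aldehyde carbon. That should make C9 a better electrophile than the carbon of a simple alkyl aldehyde, and it should lower the barrier and pull the transition state toward the reactants.

Now let us read the drawing with care. The step drawn here, read from left to right, is an aldol addition of a boron enolate to an aldehyde over a ring of six in which boron passes from the enolate's oxygen to the aldehyde's. Partner A is `C/[CH:8]=[C:1](/C)[O:7][B:3](C)C`, which bears C1, B3, O7 and C8, and partner B is `[O:5]=[CH:9]CF`, which bears O5 and C9. Walk the ring with me: B3 to O7, O7 to C1, C1 to C8, C8 to C9, C9 to O5, and O5 back to B3. Boron carries two methyl groups, and C1 and C8 carry one methyl group each. Two bonds form, C8-C9 and B3-O5, and one bond, O7-B3, breaks. Meanwhile C8-C1 drops to a single bond, C1-O7 rises to a double bond, and O5-C9 drops to a single bond.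

How high should the climb be? The forecaster reasoned that two molecules joining into one would pay an entropic penalty on top of the electronic barrier. The forecaster guessed a value for the whole barrier from those two parts and the activated aldehyde.

And what should boron look like at the top? The forecaster pictured boron with four bonds there. It expected the new B3-O5 bond to be advanced but still longer than its final bond. It expected O7-B3 to have stretched only slightly from its reactant value, since the exchange at boron should be nearly synchronous. The forecaster concluded that the activated aldehyde and the exothermic bond bookkeeping should place the transition state early.

Now let us turn to the calculation. For the energies that come next, the level is B3LYP-D3(BJ)/def2-TZVP//B3LYP-D3(BJ)/def2-SVP in the gas phase and the energies are given in free energy (low modes after Grimme, 1 M), unless something else is named; a barrier is counted from the separated molecules. How high is the climb? The calculation arrives at a 20.4 kcal/mol barrier in free energy (low modes after Grimme, 1 M) above the separated molecules at B3LYP-D3(BJ)/def2-TZVP//B3LYP-D3(BJ)/def2-SVP in the gas phase. The blind forecast of 16.0 kcal/mol for the barrier in free energy (low modes after Grimme, 1 M) above the separated molecules at B3LYP-D3(BJ)/def2-TZVP//B3LYP-D3(BJ)/def2-SVP in the gas phase was 4.4 kcal/mol too low. For the whole step, the computed result is a reaction energy in free energy (low modes after Grimme, 1 M) between the separate, relaxed molecules of the two sides at B3LYP-D3(BJ)/def2-TZVP//B3LYP-D3(BJ)/def2-SVP in the gas phase that comes to -10.6 kcal/mol.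

What do the two partners contribute at the top? The electronic distortion energy of partner B at B3LYP-D3(BJ)/def2-SVP in the gas phase, 0.9 kcal/mol, is smaller than that of partner A, 19.7 kcal/mol. Alongside those two numbers stands an electronic interaction energy of -18.9 kcal/mol between the two distorted partners at the transition state at B3LYP-D3(BJ)/def2-SVP in the gas phase. And the frontier orbitals of the two partners? The gap from the HOMO of partner B to the LUMO of partner A at B3LYP-D3(BJ)/def2-SVP, 7.9 eV, is larger than the gap from the HOMO of partner A to the LUMO of partner B at B3LYP-D3(BJ)/def2-SVP, 5.0 eV.

Let us look at the saddle point itself. At this point the six reacting atoms lie roughly as in the chair form of cyclohexane. The optimised structure carries a single imaginary frequency of 118i cm-1. Take the new bond to boron: the path shows B3-O5 measuring 1.37 Å at the product end of the path and, at the saddle point, B3-O5 measuring 1.94 Å at the transition state. The forecast of 1.60 Å for B3-O5 was 0.34 Å too short. The bond that breaks shows O7-B3 measuring 1.38 Å at the reactant end of the path and then O7-B3 measuring 1.43 Å at the transition state. The forecast of 1.47 Å for O7-B3 was 0.04 Å too long, which counts as a hit. The carbon-carbon bond that forms has C8-C9 measuring 2.85 Å, and the path ends with C8-C9 measuring 1.54 Å at the product end of the path.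

A word on terms before we go on. By bond order is meant the Wiberg bond order in the IAO basis, by charge the IAO charge, at B3LYP-D3(BJ)/def2-SVP. What happens to the charge on the aldehyde oxygen? The path shows -0.39 e on O5 at the reactant end of the path and then -0.31 e on O5 at the transition state.

How far has each bond come? The saddle point has a bond order of 0.35 for B3-O5, a bond order of 0.07 for C8-C9 and a bond order of 0.96 for O7-B3. Put as progress, C8-C9 has made 7% of its change in bond order. Likewise, B3-O5 has made 29% of its change in bond order. For the bond that breaks, O7-B3 has made 19% of its change in bond order. On average the three forming and breaking bonds stand at 18% of their change in bond order. The blind forecast that the transition state would be early holds: the transition state is early.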